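I begin with what the forecaster had. It had the structures, the bonds that change, the level and the medium. It had no number from the calculation. So I read the drawing the way it could. The reaction is `C[C@@H:9]([C:1](C=O)=[O:8])[Si:7](C)(C)C>>C/[CH:9]=[C:1](\C=O)[O:8][Si:7](C)(C)C`.

The step drawn here, read from left to right, is a 1,3-shift of a silyl group from carbon to oxygen.

I go through the left side. Si7 is bonded to C9 and carries three methyl groups. C9 also bears one methyl group and one hydrogen. C9 is joined to C1. C1 carries O8 as a carbonyl oxygen, and it also carries an aldehyde group. So two carbonyl groups stand side by side. Now the right side. Si7 is bonded to O8, and C9 and C1 are joined by a double bond. The aldehyde group stays on C1. One molecule goes in and one comes out. I fix the changes. Si7-C9 breaks. Si7-O8 forms. C9-C1 rises to a double bond. C1-O8 drops to a single bond.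

Now the reasoning from those structures. The forecaster pictured a cyclic arrangement in which silicon would be bound to C9 and O8 at once. It reasoned that silicon would have to expand its coordination, and that this would cost energy. The forecaster thought the cyclic arrangement would add to that cost. It argued that the aldehyde group beside C1 would lower the cost of breaking the carbon-silicon bond. The forecaster concluded that the barrier would be settled between these influences. The forecaster expected the breaking Si7-C9 bond to stretch from its normal length. It reasoned that the forming Si7-O8 bond would be well developed at the transition state, and that silicon would accept the incoming oxygen readily. It judged that both bonds would be partly made and partly broken to a comparable degree, and that the transition state would lie centrally along the path.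

That leaves me three questions: how high, how long, and how central.

I turn to the calculation. One convention comes in here: unless something else is named, an energy here is a free energy (harmonic, 1 M) at ωB97M-V/def2-TZVP on geometries from B3LYP-D3(BJ)/def2-SVP in the gas phase, and a barrier is counted from the minimum at the reactant end of the path. The saddle point has a single imaginary frequency of 398i cm-1. The path runs in one stage.

How high? The climb comes out as a barrier in free energy (harmonic, 1 M) above the minimum at the reactant end of the path at ωB97M-V/def2-TZVP//B3LYP-D3(BJ)/def2-SVP in the gas phase that comes to 29.0 kcal/mol. The blind forecast of 27.0 kcal/mol for the barrier in free energy (harmonic, 1 M) above the minimum at the reactant end of the path at ωB97M-V/def2-TZVP//B3LYP-D3(BJ)/def2-SVP in the gas phase was 2.0 kcal/mol too low, which counts as a hit. Beyond the saddle point stands a reaction energy in free energy (harmonic, 1 M) between the minima at the two ends of the path at ωB97M-V/def2-TZVP//B3LYP-D3(BJ)/def2-SVP in the gas phase that comes to -17.1 kcal/mol.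

How long? I take the breaking bond. The calculation has an Si7-C9 distance of 1.94 Å at the reactant end of the path and then an Si7-C9 distance of 2.29 Å at the transition state. The forecast of 2.25 Å for Si7-C9 was 0.04 Å too short, which counts as a hit.

Now the forming bond. The optimised structures have an Si7-O8 distance of 1.70 Å at the product end of the path and an Si7-O8 distance of 2.05 Å at the transition state. The forecast of 2.00 Å for Si7-O8 was 0.05 Å too short, which counts as a hit.

Next, the atoms themselves. The charges are IAO charges and the bond orders are of Wiberg's kind, in the IAO basis, at B3LYP-D3(BJ)/def2-SVP. Si7 has a charge of 1.11 e on Si7 at the reactant end of the path and a charge of 1.19 e on Si7 at the transition state. C9 has a charge of -0.41 e on C9 at the reactant end of the path and a charge of -0.32 e on C9 at the transition state. O8 has a charge of -0.40 e on O8 at the reactant end of the path and a charge of -0.51 e on O8 at the transition state.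

Then the bonds. At the saddle point I read an Si7-O8 bond order of 0.36 and an Si7-C9 bond order of 0.35. The carbon backbone and its oxygen carry a C9-C1 bond order of 1.37 and a C1-O8 bond order of 1.37.

How central? Si7-O8 has covered 47% of the way to its product bond order, and Si7-C9 has covered 55% of the way to its product bond order. I check the motion as well: Si7-O8 makes up 48% of the stretching of the two forming and breaking bonds in the imaginary mode, and Si7-C9 makes up 52% of the stretching of the two forming and breaking bonds in the imaginary mode. On average the two forming and breaking bonds stand at 51% of their change in bond order at the transition state. The blind forecast that the transition state would be central holds: this is a central transition state.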